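I begin with the bonds in `c1ccc([C@@H:3]2[N:8]=[CH:1][CH2:5]2)nc1>>c1ccc(/[CH:3]=[N:8]\[CH:1]=[CH2:5])nc1`. C5-C3 breaks. That is the one bond lost outright. C5-C1 rises to a double bond. N8-C3 rises to a double bond. C1-N8 drops to a single bond. I check the left side. It holds a four-membered ring, and its atoms are C3, N8, C1 and C5. I check the right side. It is an open chain, running from C3 through N8 and C1 to C5. The second ring, with its own nitrogen, stays bonded to C3 on both sides. No hydrogen moves: C3 and C1 keep one each, C5 keeps two. C3 is a drawn stereocentre on the left and a doubly bonded carbon on the right. As drawn, from left to right, this step is a four-electron ring opening of a 1-azetine.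

That gives me one molecule in and one molecule out. What I lack is an energy. How high is the saddle point between these two structures? From what point is that height counted? Does the figure move when the level changes on the same geometries? Where does the step end?

Now I fix the terms: the level is ωB97M-V/def2-TZVP//B3LYP-D3(BJ)/def2-SVP in the gas phase and the energies are given in electronic energy, unless something else is named; a barrier is counted from the reactant at its lowest located minimum. On those terms the calculation finds a 38.7 kcal/mol barrier in electronic energy above the reactant at its lowest located minimum at ωB97M-V/def2-TZVP//B3LYP-D3(BJ)/def2-SVP in the gas phase.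

I take the starting point next. One molecule goes in, so there are no two partners to pull apart. The path still ends in a minimum on the reactant side, and I count from that one as well. This count brings a 38.7 kcal/mol barrier in electronic energy above the minimum at the reactant end of the path at ωB97M-V/def2-TZVP//B3LYP-D3(BJ)/def2-SVP in the gas phase.

Then I hold the geometries fixed and change only the level. On the geometries optimised at B3LYP-D3(BJ)/def2-SVP, the saddle point's and those of the minima on both sides, the barrier in electronic energy above the reactant at its lowest located minimum in the gas phase comes to 34.3 kcal/mol at B3LYP-D3(BJ)/def2-SVP, 34.5 kcal/mol at B3LYP-D3(BJ)/6-31G(d), 38.0 kcal/mol at M06-2X/def2-TZVP and 38.7 kcal/mol at ωB97M-V/def2-TZVP. I take the shifts one at a time. Set against B3LYP-D3(BJ)/def2-SVP, B3LYP-D3(BJ)/6-31G(d)//B3LYP-D3(BJ)/def2-SVP moves the barrier, counted from the reactant at its lowest located minimum, by 0.2 kcal/mol, which counts as about the same, both in electronic energy in the gas phase. Set against B3LYP-D3(BJ)/def2-SVP, M06-2X/def2-TZVP//B3LYP-D3(BJ)/def2-SVP raises the barrier, counted from the reactant at its lowest located minimum, by 3.8 kcal/mol, both in electronic energy in the gas phase.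

I turn to the product end. The step has a reaction energy of -5.9 kcal/mol in electronic energy between the minima at the two ends of the path at B3LYP-D3(BJ)/def2-SVP in the gas phase. It also has a reaction energy of 0.0 kcal/mol in electronic energy between the minima at the two ends of the path at ωB97M-V/def2-TZVP//B3LYP-D3(BJ)/def2-SVP in the gas phase.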